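Start with what sits at the reacting atoms of `C1CC1[NH2+:9][BH3-:3].C[N:7]=[CH2:2]>>C1CC1[NH:9][BH2:3].C[NH:7][CH3:2]`. As drawn, from left to right, this step is a transfer of two hydrogens from an amine borane to an imine. What do you see in `C1CC1[NH2+:9][BH3-:3]`? N9 carries a cyclopropyl group, the hydrogen H9 and a boron, B3, and B3 carries H3 and two other hydrogens; N9 has a formal plus charge and B3 a formal minus charge. And in `C[N:7]=[CH2:2]`? N7 carries a methyl group and is double-bonded to C2, a methylene end. Which hydrogen passes where? H9 passes from N9 to N7: H9-N9 breaks and H9-N7 forms. H3 passes from B3 to C2: B3-H3 breaks and H3-C2 forms, and C2-N7 drops to a single bond. You are left with `C1CC1[NH:9][BH2:3]`, uncharged, with one hydrogen on N9 and two on B3, and `C[NH:7][CH3:2]`, where N7 bears the former H9 and two methyl groups.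

The level is B3LYP-D3(BJ)/def2-SVP throughout, and the kind of energy is electronic; a solvent model enters by single points alone, on the geometries optimised in the gas phase; barriers are heights above the separated molecules. This step's barrier is 4.5 kcal/mol in the gas phase and 8.4 kcal/mol in a conductor-like polarizable continuum model of toluene: a change of +3.9 kcal/mol. Among the steps counted for the class, 117 in all, the barrier shifts by a median of +5.2 kcal/mol, in eight of ten steps by +3.7 kcal/mol to +6.1 kcal/mol; this step belongs to those counted and lies within that span. With a further step of the class in view, to get the barrier in the conductor-like model of toluene, add 5.2 kcal/mol to the one in the gas phase, plus or minus 1.5 kcal/mol, the span's greatest distance from the median; the margin is on the shift alone, not on how true the continuum model is. Taking this step as the case, 4.5 kcal/mol plus 5.2 kcal/mol is 9.7 kcal/mol; in the conductor-like model of toluene the calculation finds 8.4 kcal/mol, a distance of 1.3 kcal/mol, inside the margin; with nothing added the gap would be 3.9 kcal/mol. B3LYP-D3(BJ)/def2-SVP puts this step's gas-phase barrier too low: on the same geometries ωB97M-V/def2-TZVP gives 12.5 kcal/mol.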